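What could the forecaster see, and what was hidden from it? It saw the drawn reaction, `N#[C:6][C@H:8](O)[CH2:7][NH2:9]>>O[CH:8]=[CH2:7].N#[C:6][NH2:9]`, the bonds that change, and the level and medium of the calculation. It saw no length, no bond order and no energy.

What do the structures alone say? In the reactant `N#[C:6][C@H:8](O)[CH2:7][NH2:9]` the carbon C8 bears a hydroxyl group, the cyano carbon C6 and the methylene carbon C7, and C7 bears the amino nitrogen N9. On the product side stand two molecules, `O[CH:8]=[CH2:7]` and `N#[C:6][NH2:9]`. C8-C6 breaks, C7-N9 breaks, N9-C6 forms, and C8-C7 rises to a double bond. The four atoms N9, C7, C8 and C6 therefore make up a four-membered ring at the saddle point.

How did the reasoning go on from there? The forecaster reasoned that a four-centre exchange in a closed-shell neutral molecule should be costly, because the breaking and forming bonds would overlap poorly in so tight a ring. It thought that the substituents would help somewhat but could not make the step cheap. The forecaster pictured the cyano carbon as a good acceptor for the lone pair of the amine, so that the nitrogen could begin to bond to it while the bond to the methylene carbon was only partly broken. The forecaster argued that the step should cost energy overall, and it inferred that the transition state should be late. At that transition state it expected C7-N9 to be much stretched and N9-C6 to be fairly short already.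

What has to be known to test this? The geometry of the ring comes before anything else, and the calculation gives N9-C6 at 1.49 Å and C8-C6 at 1.65 Å and C7-N9 at 2.07 Å at the transition state. A length alone does not tell how much of a bond is there, and a second measure is needed; by bond order is meant the Wiberg bond order in the IAO basis, by charge the IAO charge, at B3LYP-D3(BJ)/def2-SVP on the data set's geometries. On the new bond, N9-C6 stands at 72% of its change in bond order at the transition state. On the two breaking bonds, C8-C6 stands at 30% of its change in bond order, and C7-N9 stands at 55% of its change in bond order. Set side by side, the bond order of C8-C6 at the transition state, 0.71, is larger than that of C7-N9, 0.47. For the ring as a whole, the three forming and breaking bonds have made 52% of their change in bond order on average at the transition state.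

How high does the saddle point stand? An answer needs a convention: energies are given in electronic energy at B3LYP-D3/TZVP in the gas phase, unless something else is named, and a barrier is counted from the reactant as the data set optimised it on its own. The RGD1 data set gives the energies, at B3LYP-D3/TZVP; ours, on the set's geometries, are the bond orders and charges, at B3LYP-D3(BJ)/def2-SVP; the set assigned the saddle point to this reaction with a trained classifier, and it reports no path followed from it at a DFT level. The calculation then gives a barrier of 72.3 kcal/mol in electronic energy at B3LYP-D3/TZVP in the gas phase (above the reactant as the data set optimised it on its own). What do the two sides say of each other? The calculation gives a reaction energy in electronic energy at B3LYP-D3/TZVP in the gas phase (between the molecules of the two sides, each as the data set optimised it on its own) that comes to 17.3 kcal/mol. For the way back it gives a reverse barrier of 55.1 kcal/mol in electronic energy at B3LYP-D3/TZVP in the gas phase (above the separate products, each as the data set optimised it on its own).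

Now the verdicts, item by item. On the height: the blind forecast of 65.0 kcal/mol for the barrier in electronic energy at B3LYP-D3/TZVP in the gas phase (above the reactant as the data set optimised it on its own) came out 7.3 kcal/mol too low. On the new bond: the blind forecast of 1.80 Å for N9-C6 at the transition state came out 0.31 Å too long. On the breaking bond at nitrogen: the forecast of 2.10 Å for C7-N9 came out 0.03 Å too long, which counts as a hit. On the place of the saddle point: the blind forecast that the transition state would be late does not hold: the saddle point is central.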